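Two bonds have to be made in `C[c:3]1[n:10][n:4][cH:5][n:1][n:6]1.C/[CH:8]=[CH:2]/C>>C[C@@:3]12[N:10]=[N:4][C@@H:5]([N:1]=[N:6]1)[C@@H:2](C)[C@@H:8]2C`: C3-C8 and C5-C2. No bond is broken outright. C8-C2 drops to a single bond. C3-N6, N1-C5, C3-N10 and N4-C5 each drop to a single bond as well. N6-N1 and N10-N4 each rise to a double bond. All nine changes lie within the six atoms of the ring and the two atoms of the alkene.

The step drawn here, read from left to right, is a Diels-Alder reaction of an azine with an alkene.

Now the partners, atom by atom. The six-membered ring of `C[c:3]1[n:10][n:4][cH:5][n:1][n:6]1` holds four nitrogen atoms and two carbon atoms. C3 carries the methyl group and C5 carries a hydrogen, and these two carbons stand opposite each other, with N10 and N4 on one side of the ring and N6 and N1 on the other. The alkene `C/[CH:8]=[CH:2]/C` carries one methyl group on C8 and one on C2. The two new bonds therefore differ at the ring end: C3-C8 ends on the carbon with the methyl group, and C5-C2 ends on the carbon with the hydrogen.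

The drawn product `C[C@@:3]12[N:10]=[N:4][C@@H:5]([N:1]=[N:6]1)[C@@H:2](C)[C@@H:8]2C` has C3 and C5 as bridgeheads. Three bridges of two atoms each join them: N10 and N4, N6 and N1, C8 and C2. The methyl groups of the ring and of the alkene stay on the atoms that carried them.

How many stages does the path from one end to the other pass through? The path has a single stage.

Where on that path does the transition state lie? To follow the path in numbers, the level is B3LYP-D3(BJ)/def2-SVP in the gas phase and the energies are given in electronic energy, unless something else is named; a barrier is counted from the complex of the two partners. The charges are IAO charges and the bond orders are of Wiberg's kind, in the IAO basis. The transition state comes at 53% of the stretch of the path in which the bonds change, and judged by how far the bond changes have come, the transition state is early.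

What is there to look at in the molecule at that place? The two lengths to read are those of the new bonds, each with its bond order. At 53% of the stretch of the path in which the bonds change the electronic energy at B3LYP-D3(BJ)/def2-SVP in the gas phase is 18.0 kcal/mol above the complex of the two partners, with C3-C8 at 2.20 Å (bond order 0.35), C5-C2 at 2.10 Å (0.39).

How high is this saddle point over the two partners in their complex? In the calculation the step has a barrier in electronic energy above the complex of the two partners at B3LYP-D3(BJ)/def2-SVP in the gas phase that comes to 18.0 kcal/mol. Beside it stands a barrier in electronic energy above the complex of the two partners at ωB97M-V/def2-TZVP//B3LYP-D3(BJ)/def2-SVP in the gas phase that comes to 19.9 kcal/mol.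

Do C3-C8 and C5-C2 change together, or one after the other? C5-C2 and C3-C8 are about equally far along at the transition state. Over the whole stretch, C5-C2 reaches half of its change at 58% of the stretch of the path in which the bonds change, and C3-C8 reaches half of its change at 61% of that stretch.

What remains is the close of the stretch, and the same two new bonds are the ones to read there. At 99% of the stretch of the path in which the bonds change the electronic energy at B3LYP-D3(BJ)/def2-SVP in the gas phase is 7.9 kcal/mol below the complex of the two partners, with C3-C8 at 1.71 Å (bond order 0.86), C5-C2 at 1.62 Å (0.89). At 99% of that stretch the path is not yet at its end: the energy there lies 6.1 kcal/mol above the minimum at the product end of the path. The calculation gives a reaction energy of -14.0 kcal/mol in electronic energy between the minima at the two ends of the path at B3LYP-D3(BJ)/def2-SVP in the gas phase. On the same geometries the more reliable ωB97M-V/def2-TZVP gives this step a reaction energy of -19.9 kcal/mol.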